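Notes on `Fc1cccc(C[N+:1]([B-:5](F)(F)[CH2:8][CH:9]=[CH2:6])=[CH2:7])c1>>Fc1cccc(C[N:1]([B:5](F)F)[CH2:7][CH2:6][CH:9]=[CH2:8])c1`: the bond to make is C6-C7, the bond to break is C8-B5. As drawn, from left to right, this step is a transfer of the allyl group from boron to the imine carbon within the adduct of an allylborane with an imine, over a ring of six, giving an aminoborane. The reactant, `[CH2:6]=[CH:9][CH2:8][B-:5](F)(F)[N+:1](=[CH2:7])Cc1cccc(F)c1`, is a single molecule with a formal plus on N1 and a formal minus on B5, and these two atoms are joined by a single bond. N1 also has a double bond to the methylene carbon C7 and a single bond to a benzyl group, whose benzene ring carries one fluorine meta to the benzylic carbon. B5 has four bonds: to N1, to two fluorines and to C8. C8 is the methylene carbon of the allyl group on boron, C9 is its middle carbon with one hydrogen, and C6 is the methylene carbon at its alkene end. Besides the two bonds named above, N1-C7 drops to a single bond, C6-C9 drops to a single bond, and C9-C8 rises to a double bond. The allyl group is bonded through C8 in the reactant and through C6 in the product. The product, `[CH2:8]=[CH:9][CH2:6][CH2:7][N:1](Cc1cccc(F)c1)[B:5](F)F`, has no formal charges. B5 now has three bonds, to two fluorines and N1. N1 carries B5, the benzyl group and a four-carbon chain running C7, C6, C9, C8, with its double bond between C9 and C8. At the saddle point, the ring of the reacting atoms is a boat. The zero of every barrier is the reactant at its lowest located minimum; all barriers rest on electronic energies from B3LYP-D3(BJ)/def2-SVP; nothing was optimised in a solvent model: the gas-phase geometries are kept, and the energy in such a model is computed on them as they are. This step's barrier is 12.0 kcal/mol in the gas phase and 14.4 kcal/mol in a conductor-like polarizable continuum model of acetonitrile: a change of +2.4 kcal/mol. In the class as counted, 192 steps, the shifts centre on a median of +2.0 kcal/mol, with eight of ten inside +1.1 kcal/mol to +3.1 kcal/mol; this step belongs to those counted and lies within that span. Where a further step of this class comes in, the barrier in the conductor-like model of acetonitrile is estimated as the one in the gas phase plus 2.0 kcal/mol, in most cases within 1.1 kcal/mol, the farthest that the span runs from its median; no error of a continuum model is in that margin, only the spread of the shift; more than half of the median shift is margin here (1.1 kcal/mol of 2.0 kcal/mol): the direction carries to a further step, the size much less so. Carried out on this step, the rule gives 12.0 kcal/mol plus 2.0 kcal/mol, that is 14.0 kcal/mol, beside 14.4 kcal/mol computed in the conductor-like model of acetonitrile; the gap, 0.4 kcal/mol, lies inside the margin; with nothing added the gap would be 2.4 kcal/mol.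

How often such an estimate holds was counted on some computed cases of the class; for further cases it may hold less often.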